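`COC(=O)[C@:4]12C[C@](C)(CO)[C@H:1]([CH:6]=[CH:3]1)[O:7][C:9]2=O`

The drawing puts a methyl ester on C4, which carries no hydrogen, and a single hydrogen on C1, with a ring carbon bearing a methyl and a hydroxymethyl group right beside C1: `COC(=O)[C@:4]12C[C@](C)(CO)[C@H:1]([CH:6]=[CH:3]1)[O:7][C:9]2=O>>COC(=O)[C:4]1=[CH:3][CH:6]=[CH:1][C@@](C)(CO)C1.O=[C:9]=[O:7]`. As drawn, from left to right, this step is a retro-Diels-Alder loss of carbon dioxide from the bicyclic adduct of a 2-pyrone and an alkene. The reactant is bicyclic, with C4 and C1 as its bridgeheads. Three bridges join them: the lactone link of C9 and O7, the alkene carbons C3 and C6, and a pair made up of a methylene carbon on C4 and that methyl and hydroxymethyl carbon on C1. C9 is a carbonyl carbon, so C4 holds two carbonyl groups, the ester and the lactone. Each bridgehead also has an alkene carbon as neighbour, C3 on C4 and C6 on C1. Two bonds break, C4-C9 and C1-O7. C9 and O7 leave with the carbonyl oxygen of C9 as carbon dioxide, `O=[C:9]=[O:7]`, and O7-C9 rises to a double bond. In the remaining ring C4-C3 rises to a double bond, C3-C6 drops to a single bond and C6-C1 rises to a double bond. The other product, `COC(=O)[C:4]1=[CH:3][CH:6]=[CH:1][C@@](C)(CO)C1`, is a six-membered carbon ring holding a diene that runs from C4 to C1, with the ester carbonyl attached directly to the diene at C4. The structures are the gas-phase ones throughout, and a solvent model is laid on them in single-point calculations; as its zero a barrier has the reactant at its lowest located minimum; all barriers rest on electronic energies from B3LYP-D3(BJ)/def2-SVP. This step has a barrier of 29.9 kcal/mol in the gas phase and one of 28.1 kcal/mol in a conductor-like polarizable continuum model of acetonitrile; the shift with the change of medium is -1.8 kcal/mol. With 400 steps of this class counted, the shift of the barrier has -1.8 kcal/mol as its median and -2.4 kcal/mol to -0.8 kcal/mol as the span of eight in ten; this step belongs to those counted and lies within that span. With a further step of the class in view, take 1.8 kcal/mol off its barrier in the gas phase to estimate the one in the conductor-like model of acetonitrile, plus or minus 1.0 kcal/mol, the span's greatest distance from the median; that margin is on the change of medium alone; more than half of the median shift is margin here (1.0 kcal/mol of 1.8 kcal/mol): the direction carries to a further step, the size much less so. Put to this step, the rule gives 29.9 kcal/mol less 1.8 kcal/mol, or 28.1 kcal/mol: to the tenth the barrier computed in the conductor-like model of acetonitrile; with nothing taken off the gap would be 1.8 kcal/mol. With the geometries unchanged, a better level, ωB97M-V/def2-TZVP, gives this step a gas-phase barrier of 37.0 kcal/mol.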